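`CCC[C:8](/[CH:7]=[CH:1]\[CH:4]=[CH2:6])=[C:5]=O`

A propyl chain sits on C8, and C8 carries the ketene unit: a double bond to C5, which in turn holds a double bond to oxygen. The reaction as drawn is `CCC[C:8](/[CH:7]=[CH:1]\[CH:4]=[CH2:6])=[C:5]=O>>CCC[C:8]1=[CH:7][CH:1]=[CH:4][CH2:6][C:5]1=O`. The step drawn here, read from left to right, is a six-electron ring closure of a dienylketene to a cyclohexa-2,4-dienone.

What else is attached to the ketene unit? C8 also bears the dienyl chain through its single bond to C7. Along that chain, C7 and C1 share a double bond, C1 and C4 a single bond, and C4 and C6 a double bond. C7, C1 and C4 each bear one hydrogen, and C6 closes the chain as a methylene end with two hydrogens. C8 and C4 are drawn cis across the double bond between C7 and C1. C5 bears no hydrogen: its two neighbours are C8 and the oxygen.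

Which atoms become bonded? C5 and C6, the two ends of the carbon chain. C5-C6 forms, and it is the one new bond of the step. No bond breaks, and one molecule gives one molecule with the same atoms.

What becomes of the double bonds? C5-C8 drops to a single bond, while the oxygen stays doubly bonded to C5. C7-C1 drops to a single bond. C4-C6 drops to a single bond. C8-C7 rises to a double bond. C1-C4 rises to a double bond. The propyl chain takes no part in these changes, and no hydrogen changes place.

What is new in the product, `CCC[C:8]1=[CH:7][CH:1]=[CH:4][CH2:6][C:5]1=O`? A six-membered carbon ring. In it C5 is now a ketone carbon, C6 a ring methylene, and C8 a ring alkene carbon that still bears the propyl chain.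

Counted from the reactant at its lowest located minimum; in this class one molecule passes through the saddle point; all at B3LYP-D3(BJ)/def2-SVP, geometries and harmonic frequencies too, as an ideal gas at 298.15 K and 1 atm. From electronic to Gibbs free energy a barrier adds three changes: zero-point energy, thermal enthalpy, and entropy times minus the temperature. In electronic energy 9.6 kcal/mol, in free energy 11.2 kcal/mol: this reaction's correction comes to +1.6 kcal/mol. By itself the entropy term is +2.6 kcal/mol: on one molecule's way to the saddle point, translation and nearly all rotation stay as they were. 66 reactions of the class are counted: their median correction is +1.3 kcal/mol, and four of five run from +0.7 kcal/mol to +2.1 kcal/mol; here it lies inside that range. Among these reactions a correction of +1.3 kcal/mol brought the electronic barrier to the one in free energy, within a margin of 0.8 kcal/mol, in at least four cases in five. 9.6 kcal/mol plus 1.3 kcal/mol makes 10.9 kcal/mol; computed: 11.2 kcal/mol; the gap, 0.3 kcal/mol, lies inside the margin.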